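`C[C:6]([N:9]=[C:8]=O)=[C:2](O)O`

Four atoms carry all the change in this step: C2, C6, N9 and C8, and at the saddle point they form a ring of four atoms. The starting material is `C[C:6]([N:9]=[C:8]=O)=[C:2](O)O`. In it C6 bears a methyl group and the isocyanate nitrogen N9, and it is joined by a double bond to C2, the carbon with two hydroxyl groups. C8 is the isocyanate carbon, held between N9 and its oxygen. The product is `C[C:6]1=[N:9][C:8](=O)[C:2]1(O)O`.

Reading the two drawings side by side gives the bookkeeping. C2-C8 forms, and it is the only new bond. C2-C6 drops to a single bond. C6-N9 rises to a double bond. N9-C8 drops to a single bond. No bond breaks outright, so the chain simply closes on itself, and the two hydroxyl groups and the carbonyl oxygen stay on their carbons.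

A bench chemist who meets a barrier for such a closure in a paper wants to know what the number is tied to. How high is the climb, and how much does it move when the same structures are handed to another level? Here the saddle point and the minima on both sides were optimised at B3LYP-D3(BJ)/def2-SVP, and the other levels are single points on those structures. A word on conventions comes next: energies are given in electronic energy at B3LYP-D3(BJ)/def2-SVP in the gas phase, unless something else is named, and a barrier is counted from the minimum at the reactant end of the path.

The shifts come ahead of the barriers themselves. The question nearest to the geometry's own level is what the dispersion correction contributes, and at B3LYP-D3(BJ)/def2-SVP, in electronic energy, the D3(BJ) dispersion term moves the barrier, counted from the minimum at the reactant end of the path, by 0.1 kcal/mol, which counts as about the same. Next in line is a change of level, where going from B3LYP-D3(BJ)/def2-SVP to M06-2X/def2-TZVP//B3LYP-D3(BJ)/def2-SVP, in electronic energy in the gas phase, moves the barrier, counted from the minimum at the reactant end of the path, by 0.4 kcal/mol, which counts as about the same. For the remaining level, going from B3LYP-D3(BJ)/def2-SVP to ωB97M-V/def2-TZVP//B3LYP-D3(BJ)/def2-SVP, in electronic energy in the gas phase, lowers the barrier, counted from the minimum at the reactant end of the path, by 4.2 kcal/mol.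

With the shifts told, how high does the barrier stand at each level in turn? For this ring closure, with the saddle point and the minima on both sides kept as optimised at B3LYP-D3(BJ)/def2-SVP, the barrier in electronic energy above the minimum at the reactant end of the path in the gas phase comes to 50.5 kcal/mol at B3LYP-D3(BJ)/def2-SVP, 50.6 kcal/mol at B3LYP/def2-SVP, 50.1 kcal/mol at M06-2X/def2-TZVP and 46.3 kcal/mol at ωB97M-V/def2-TZVP.

What remains open is where the product lies relative to the open chain. At the geometry's own level the calculation finds a reaction energy of 24.2 kcal/mol in electronic energy between the minima at the two ends of the path at B3LYP-D3(BJ)/def2-SVP in the gas phase. Leaving out the dispersion term gives a reaction energy of 24.1 kcal/mol in electronic energy between the minima at the two ends of the path at B3LYP/def2-SVP//B3LYP-D3(BJ)/def2-SVP in the gas phase. The next single point yields a reaction energy of 19.9 kcal/mol in electronic energy between the minima at the two ends of the path at M06-2X/def2-TZVP//B3LYP-D3(BJ)/def2-SVP in the gas phase. The closing entry of the series is a reaction energy of 15.1 kcal/mol in electronic energy between the minima at the two ends of the path at ωB97M-V/def2-TZVP//B3LYP-D3(BJ)/def2-SVP in the gas phase.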